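In `CC(=O)c1ccc([C@H:4]2[CH:7]=[CH:2][CH2:3][S@:1](=O)[O:8]2)cc1>>CC(=O)c1ccc(/[CH:4]=[CH:7]/[CH:2]=[CH2:3])cc1.O=[S:1]=[O:8]`, the reacting atom C4 carries one hydrogen and a benzene ring, and that ring bears an acetyl group para to C4. S1 carries a doubly bonded oxygen outside the ring, besides its links to C3 and O8. As drawn, from left to right, this step is a retro-hetero-Diels-Alder loss of sulfur dioxide from a sultine to a diene.

How is the reactant put together? C4, C7, C2, C3, S1 and O8, read round in that order, make up its six-membered ring. C7 and C2 each carry one hydrogen and share the one carbon-carbon double bond of the ring. C7 stands next to C4, and C2 stands next to C3. C3 is a methylene group between C2 and S1, and O8 links S1 to C4. Both C4 and S1 are stereocentres, each drawn with a defined configuration.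

Which bonds are lost? C3-S1 breaks and C4-O8 breaks. These are the only two bonds that go, and no bond forms between atoms that were unconnected on the left. The ring opens at both places and gives two separate molecules.

What is new on the right? C3-C2 rises to a double bond, C7-C4 rises to a double bond, and C2-C7 drops to a single bond. C3 is now a methylene end, and the double bond between C4 and C7 is drawn trans. O8-S1 rises to a double bond, and S1 departs with its two oxygens as sulfur dioxide.

What shape does the saddle point have? There the reacting atoms form a ring of six atoms, and the transition state is exo.

Gas phase, electronic energies, barriers from the reactant at its lowest located minimum; the geometries come from B3LYP-D3(BJ)/def2-SVP. At M06-2X/def2-TZVP this step's barrier is 21.4 kcal/mol, at ωB97M-V/def2-TZVP 21.3 kcal/mol: a move by -0.1 kcal/mol. Its class, 78 steps computed alike, has a median of -0.1 kcal/mol for that change, with eight of ten from -0.9 kcal/mol to +0.5 kcal/mol: this step lies inside that span. The class's median move, -0.1 kcal/mol, is small: what counts on a next step of this class computed alike is the allowance: the barrier at M06-2X/def2-TZVP with the median added came within 0.8 kcal/mol of the barrier at ωB97M-V/def2-TZVP in eight of ten or more of these steps. On this step itself 21.4 kcal/mol with the median added gives 21.3 kcal/mol, 0.0 kcal/mol from the 21.3 kcal/mol at ωB97M-V/def2-TZVP: within that allowance.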